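`CS(=O)(=O)[C:6]([CH:5]=[CH2:9])=[CH2:7].Clc1ccccc1[CH:2]=[O:3]`

What does exchanging the group on the aldehyde carbon C2, 2-chlorophenyl for propyl, do to the barrier and the transition state of this ring formation?

The reaction as drawn is `CS(=O)(=O)[C:6]([CH:5]=[CH2:9])=[CH2:7].Clc1ccccc1[CH:2]=[O:3]>>CS(=O)(=O)[C:6]1=[CH:5][CH2:9][O:3][C@@H:2](c2ccccc2Cl)[CH2:7]1`. The diene `[CH2:9]=[CH:5][C:6](=[CH2:7])S(C)(=O)=O` carries a methylsulfonyl group on its inner carbon C6, and C7 and C9 are its methylene ends. The aldehyde is `[O:3]=[CH:2]c1ccccc1Cl` in one member and `CCC[CH:2]=[O:3]` in the other. Two bonds form: C7-C2 and C9-O3. C6-C5 rises to a double bond. C7-C6 drops to a single bond, C5-C9 drops to a single bond and C2-O3 drops to a single bond. The varied group therefore sits directly on C2, an atom that gains a bond.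

The forecaster reasoned that the sulfonyl group would drain the diene and that the barrier would hang on the electrophilicity of C2. A propyl group was thought to blunt that electrophilicity by weak donation. For the 2-chlorophenyl group the forecaster expected two opposing effects. Conjugation of the ring with the carbonyl should be partly lost as C2 turns tetrahedral, and that loss would raise the barrier. The ortho chlorine and the ring should make C2 the stronger electrophile, and the flat ring should earn attractive contact with the diene and the sulfonyl group. The forecaster concluded that the 2-chlorophenyl member would have the lower barrier, and it judged the size of the gap as well.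

Energies are given in electronic energy at ωB97M-V/def2-TZVP//B3LYP-D3(BJ)/def2-SVP in the gas phase and a barrier is counted from the separated molecules, unless something else is named. The blind forecast that the 2-chlorophenyl member would have the lower barrier holds: the barrier in electronic energy above the separated molecules at ωB97M-V/def2-TZVP//B3LYP-D3(BJ)/def2-SVP in the gas phase for the 2-chlorophenyl member, 20.6 kcal/mol, is lower than that for the propyl member, 23.8 kcal/mol. As for the size of the gap, the blind forecast of 2.0 kcal/mol for the gap by which the 2-chlorophenyl member would lie below the other, both barriers taken in electronic energy above the separated molecules at ωB97M-V/def2-TZVP//B3LYP-D3(BJ)/def2-SVP in the gas phase, came out 1.2 kcal/mol too small, which counts as a hit. Set member against member, the barrier in electronic energy above the separated molecules at ωB97M-V/def2-TZVP//B3LYP-D3(BJ)/def2-SVP in the gas phase of the propyl member lies 3.2 kcal/mol above that of the 2-chlorophenyl member.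

Now the two transition states. Each path is endo, and in each the reacting atoms form a ring of six atoms. The bond to ask about next is C7-C2, which ends on the carbon that carries the varied group, and its partner is C9-O3. Here the bond orders are of Wiberg's kind, in the IAO basis, at B3LYP-D3(BJ)/def2-SVP. In the calculation, C9-O3 and C7-C2 are about equally far along at the transition state of the 2-chlorophenyl member. Likewise, C9-O3 and C7-C2 are about equally far along at the transition state of the propyl member. Across the pair, the two members are about the same in the mean share of their change in bond order that the two forming bonds have made, the share of its change in bond order that C7-C2 has made, the share of its change in bond order that C9-O3 has made and the synchronicity, all at the transition state. Along the path, the transition state is central in both members.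

The step ends in the six-membered rings of `CS(=O)(=O)[C:6]1=[CH:5][CH2:9][O:3][C@@H:2](c2ccccc2Cl)[CH2:7]1` and `CCC[C@H:2]1[CH2:7][C:6](S(C)(=O)=O)=[CH:5][CH2:9][O:3]1`, each with oxygen O3 in the ring and the sulfonyl group still on C6. For these end points, the reaction energy in electronic energy between the separate, relaxed molecules of the two sides at ωB97M-V/def2-TZVP//B3LYP-D3(BJ)/def2-SVP in the gas phase for the 2-chlorophenyl member, -30.3 kcal/mol, and that for the propyl member, -29.8 kcal/mol, are about the same.

One comparison remains, at the level used for the geometries. The barrier in electronic energy above the separated molecules at B3LYP-D3(BJ)/def2-SVP in the gas phase for the propyl member, 16.3 kcal/mol, is higher than that for the 2-chlorophenyl member, 13.3 kcal/mol.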